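A: Faced with `C[Si](C)(C)O[C@H:8]1[C:9](C)=[CH:3][C:2]1=O>>C[Si](C)(C)O/[CH:8]=[C:9](/C)[CH:3]=[C:2]=O`, the forecaster thought that the four ring carbons would unfold into an open chain. It pictured C2 as the central carbon of a ketene unit and C8 as the end of a new double bond to C9, with C3-C9 dropping to a single bond. It expected the event to be a stretching and twisting of C2-C8, with the ring carbons rehybridising.

B: The step drawn here, read from left to right, is an electrocyclic ring opening of a cyclobutenone to a vinylketene. What did the forecaster make of the groups?

A: The forecaster reasoned that the siloxy group on C8 would prefer to rotate outward. It reasoned that the oxygen lone pair would then avoid mixing with the occupied orbital developing at the breaking bond. The forecaster inferred an inward rotation from the siloxy group lying cis to C3 in the product.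

B: What would that do to the barrier?

A: The forecaster expected the inward path to cost clearly more than an outward one, on top of what opening such a ring would need anyway.

B: And the look of the saddle point?

A: The forecaster argued that a step releasing energy as the ring opens and the ketene forms would have a transition state that is not late. It concluded that the saddle point would be central on the path. It expected C2-C8 there to be stretched well past a single bond but still short of broken.

B: Now the calculation. What stands at the saddle point?

A: The optimised structure has a single imaginary frequency of 631i cm-1. Along the breaking bond the path runs from C2-C8 at 1.57 Å at the reactant end of the path to C2-C8 at 2.11 Å at the transition state. The forecast of 2.10 Å for C2-C8 was 0.01 Å too short, which counts as a hit. The charges are IAO charges and the bond orders are of Wiberg's kind, in the IAO basis, at B3LYP-D3(BJ)/def2-SVP.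

B: How far has C2-C8 come, then?

A: The saddle point shows a C2-C8 bond order of 0.41 at the transition state, and C2-C8 stands at 57% of its change in bond order. Along the chain the calculation has a C2-C3 bond order of 1.38 and a C3-C9 bond order of 1.35. Next to them stands a C9-C8 bond order of 1.27. The blind forecast that the transition state would be central holds: the saddle point is central.

B: What do the charges at the two ends of C2-C8 do?

A: In the calculation we have C2 with a charge of 0.35 e at the reactant end of the path and C2 with a charge of 0.37 e at the transition state. At the other end stand C8 with a charge of 0.05 e at the reactant end of the path and C8 with a charge of -0.01 e at the transition state.

B: That leaves the energies. What does the climb come to?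

A: Energies are given in electronic energy at M06-2X/def2-TZVP//B3LYP-D3(BJ)/def2-SVP in the gas phase, unless something else is named, and a barrier is counted from the minimum at the reactant end of the path. The path has a single stage. The step as a whole comes to a -5.2 kcal/mol reaction energy in electronic energy between the minima at the two ends of the path at M06-2X/def2-TZVP//B3LYP-D3(BJ)/def2-SVP in the gas phase. The climb comes out as a 37.8 kcal/mol barrier in electronic energy above the minimum at the reactant end of the path at M06-2X/def2-TZVP//B3LYP-D3(BJ)/def2-SVP in the gas phase. The blind forecast of 31.0 kcal/mol for the barrier in electronic energy above the minimum at the reactant end of the path at M06-2X/def2-TZVP//B3LYP-D3(BJ)/def2-SVP in the gas phase was 6.8 kcal/mol too low.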